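`C[Si](C)(C)[C@@H:4]1[C:2](=O)[CH:5]=[C:1]1F>>C[Si](C)(C)/[CH:4]=[C:1](\F)[CH:5]=[C:2]=O`

`C[Si](C)(C)[C@@H:4]1[C:2](=O)[CH:5]=[C:1]1C(F)F>>C[Si](C)(C)/[CH:4]=[C:1](\C(F)F)[CH:5]=[C:2]=O`

Taken from left to right as drawn, the one reaction is an electrocyclic ring opening of a cyclobutenone to a vinylketene and so is the other.

The single change between the two structures is the group on C1: a fluorine atom in the fluoro member, a difluoromethyl group in the difluoromethyl member. On the left-hand side of each reaction stands a four-membered ring of C1, C4, C2 and C5. This ring has a double bond between C5 and C1, a carbonyl group at C2, and a trimethylsilyl group on C4. On the right-hand side the ring is gone, and an open chain stands in its place: C4, with the trimethylsilyl group, is joined to C1, C1 to C5, and C5 to C2, which ends in the oxygen. C2-C4 breaks, and it is the one bond lost between the two sides. C1-C4 rises to a double bond, C2-C5 rises to a double bond, and C5-C1 drops to a single bond. The changed group sits on C1 on both sides, so it stands on an atom whose bonds change. C1 is also next to C4, one end of the broken bond.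

The four numbers rest on the structures optimised in the gas phase; the level B3LYP-D3(BJ)/def2-SVP and electronic energy are common to the four reaction energies; which member has the lower, that is the more negative, reaction energy is said only for differences above 1.0 kcal/mol; a reaction energy is, for both members, the difference between the reactant and the product, each at its lowest located minimum, left-hand side subtracted from right-hand side.

For the reaction energy in the gas phase the calculation returns -6.2 kcal/mol for the fluoro member and -3.1 kcal/mol for the difluoromethyl member: a difference of 3.1 kcal/mol, and the fluoro member lies lower.

In a conductor-like polarizable continuum model of toluene the reaction energy of the fluoro member is -5.4 kcal/mol and that of the difluoromethyl member -2.4 kcal/mol: a difference of 3.0 kcal/mol, and the fluoro member lies lower.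

The difference, the difluoromethyl member's reaction energy less the fluoro member's, is what a formal exchange would cost or give: the difluoromethyl member's reaction forwards together with the fluoro member's backwards.

As the medium changes, the fluoro member's reaction energy shifts by +0.8 kcal/mol, the difluoromethyl member's by +0.7 kcal/mol; the difference reads +3.1 kcal/mol in the gas phase and +3.0 kcal/mol in the conductor-like model of toluene and so changes by 0.1 kcal/mol.

For 275 pairs from 256 reactions of the class, the median sizes are 1.0 kcal/mol for the shift of a reaction energy and 0.3 kcal/mol for the change of a difference; in eight pairs out of ten the change stays at 0.5 kcal/mol or less; for the 198 pairs that can be ranked in the gas phase, the ranking in the conductor-like model of toluene is the same in 188, reversed in none and too close to call in 10; that count includes this pair.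

For one more pair from the class, the difference in the gas phase is kept as the estimate in the conductor-like model of toluene, with 0.5 kcal/mol either way covering eight cases out of ten; of the 198 ranked pairs the ranking survives in 188; one reaction energy alone shifts by 1.0 kcal/mol in the median, at least double the 0.3 kcal/mol of a difference; what is measured is the change of medium, not the error of the continuum model.

This pair: a change of 0.1 kcal/mol in the difference, within the 0.5 kcal/mol that covers eight pairs in ten; and the fluoro member keeps the lower reaction energy from the gas phase to the conductor-like model of toluene.

How often such an estimate holds was counted on some computed cases of the class; for further cases it may hold less often.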